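In `COC(=O)[C:9]1=[C:3](OC(C)C)[N:6](C)[C:5](=[O:4])[C:7]1=[O:10]>>COC(=O)[C:9](/[C:3](OC(C)C)=[N:6]/C)=[C:7]=[O:10].[C-:5]#[O+:4]`, the bonds that have to be broken are N6-C5 and C5-C7, and the remaining changes are changes of bond order between atoms that stay bonded. The step drawn here, read from left to right, is a loss of carbon monoxide from a pyrrole-2,3-dione to an imidoylketene. The reactant, `COC(=O)[C:9]1=[C:3](OC(C)C)[N:6](C)[C:5](=[O:4])[C:7]1=[O:10]`, is a five-membered ring of four carbon atoms and one nitrogen atom. Around the ring, N6 is bonded to C5, C5 to C7, C7 to C9, C9 to C3 and C3 back to N6, with a double bond drawn between C9 and C3. Two adjacent ring atoms are carbonyl carbons: C5 carries O4 and C7 carries O10. N6 bears a methyl group, C3 bears an isopropoxy group through its oxygen, and C9 bears a methyl ester group. Both ring bonds that break end at C5, so this atom leaves the ring with O4 as the small molecule `[C-:5]#[O+:4]`, drawn with a triple bond between C5 and O4 and with a formal negative charge on carbon and a formal positive charge on oxygen. The other product, `C/[N:6]=[C:3](\OC(C)C)[C:9](=[C:7]=[O:10])C(=O)OC`, is an open chain. N6-C3 rises to a double bond, giving an imidoyl unit in which N6 keeps its methyl group and C3 keeps its isopropoxy group. C9-C3 drops to a single bond. C7-C9 rises to a double bond, so that C9, C7 and O10 make up the ketene unit, and C9 keeps its ester group. Electronic energies in the gas phase, barriers from the reactant at its lowest located minimum; both levels on geometries from B3LYP-D3(BJ)/def2-SVP. At B3LYP-D3(BJ)/def2-SVP this step's barrier is 47.0 kcal/mol, at B3LYP-D3(BJ)/def2-TZVP 42.0 kcal/mol: a move by -5.0 kcal/mol. The class's own record, 125 steps computed alike: a median move of -5.1 kcal/mol, eight of ten from -5.6 kcal/mol to -4.6 kcal/mol: this step lies inside that span. What to allow for on a next step of this class computed alike: 0.5 kcal/mol around the barrier at B3LYP-D3(BJ)/def2-SVP with the class's median added, as in eight of ten or more of these steps. For this step too the sum came within the allowance: 41.9 kcal/mol, 0.1 kcal/mol from its barrier at B3LYP-D3(BJ)/def2-TZVP; taken as it is, the barrier at B3LYP-D3(BJ)/def2-SVP misses that at B3LYP-D3(BJ)/def2-TZVP by 5.0 kcal/mol; this step is one of the 125 steps counted.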